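In `CC(=O)[N-:8][N+:2](C)=[CH2:1].c1coc(C[C:3]#[CH:5])n1>>CC(=O)[N:8]1[N:2](C)[CH2:1][C:3](Cc2ncco2)=[CH:5]1` two bonds have to be made, C1-C3 and N8-C5, and none has to be broken outright. C1-N2 drops to a single bond. C3-C5 is drawn as a triple bond on the left and as a double bond on the right.

The step drawn here, read from left to right, is a 1,3-dipolar cycloaddition of an azomethine imine to an alkyne.

In the azomethine imine `[CH2:1]=[N+:2](C)[N-:8]C(C)=O`, N8 bears the acetyl group and the formal negative charge. N2 bears a methyl group and the formal positive charge, and C1 is a methylene end joined to N2. In the alkyne `[CH:5]#[C:3]Cc1ncco1`, C5 is the terminal carbon with its hydrogen, and C3 is the inner carbon, which carries a methylene link to the oxazole ring.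

The drawing pairs the methylene end C1 with the inner carbon C3, and the acetyl-bearing N8 with the terminal carbon C5. The product `CC(=O)[N:8]1[CH:5]=[C:3](Cc2ncco2)[CH2:1][N:2]1C` has a new five-membered ring and is drawn with no formal charges. In it, N2 stands between N8 and C1, C5 keeps its hydrogen, and C3 keeps its link to the oxazole ring.

Bond orders are Wiberg bond orders in the IAO basis. Unless the sentence names something else, read every energy as electronic energy at B3LYP-D3(BJ)/def2-SVP in the gas phase and every barrier as measured from the complex of the two partners. The path runs in one stage.

The atoms to watch are the two pairs that have to join, C1 with C3 and N8 with C5. How far apart do they stand near the reactant end of the path? 1% into the stretch of the path in which the bonds change, the electronic energy at B3LYP-D3(BJ)/def2-SVP in the gas phase stands at 6.1 kcal/mol above the complex of the two partners; C1-C3 is 2.77 Å long (bond order 0.05), N8-C5 is 2.56 Å long (0.07).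

C1 and N8 are the two ends of the azomethine imine, and C3 and C5 are the two carbons of the triple bond. How high does the energy climb on the way to C1-C3 and N8-C5? The calculation gives an 11.8 kcal/mol barrier at B3LYP-D3(BJ)/def2-SVP in the gas phase, in electronic energy, above the complex of the two partners, and beside it a 15.9 kcal/mol barrier at ωB97M-V/def2-TZVP//B3LYP-D3(BJ)/def2-SVP in the gas phase, in electronic energy, above the complex of the two partners.

Where does the transition state lie? 35% of the stretch of the path in which the bonds change lies before the transition state. Early or late is judged here by the bond orders: on average the two forming bonds have come 26% of their way at the transition state (early under 40%, late over 60%), which makes it early; the place on the way, in per cent of the stretch, is a second measure.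

The same two bonds, C1-C3 and N8-C5, are the ones to look at on the far side of the transition state. How long are they there, and where does the energy stand? 75% into the stretch of the path in which the bonds change, the electronic energy at B3LYP-D3(BJ)/def2-SVP in the gas phase stands at 15.8 kcal/mol below the complex of the two partners; C1-C3 is 1.66 Å long (bond order 0.88), N8-C5 is 1.87 Å long (0.74). From the point at 75% of that stretch the energy has 42.1 kcal/mol yet to fall to the minimum at the product end of the path. The step has a reaction energy of -57.9 kcal/mol at B3LYP-D3(BJ)/def2-SVP in the gas phase, in electronic energy, between the minima at the two ends of the path.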